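Student: Can you take me through this reaction, from the drawing to the energies?

Tutor: Gladly. Start from the drawing: `CC(C)(C)/[CH:7]=[N+:4](/C)[O-:1].FC(F)(F)[CH:8]=[CH2:2]>>CC(C)(C)[C@@H:7]1[N:4](C)[O:1][CH2:2][C@H:8]1C(F)(F)F`. On the left, C7 bears one hydrogen and the tert-butyl group, and it is double-bonded to N4. N4 carries the methyl group and O1, with a formal positive charge on N4 and a formal negative charge on O1. In the other molecule, C8 bears one hydrogen and the trifluoromethyl group, and it is double-bonded to C2, the methylene end. On the right, the drawing has a five-membered ring that runs C7, N4, O1, C2, C8 and back to C7. The tert-butyl group stays on C7, the trifluoromethyl group stays on C8, and both formal charges are gone.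

The step drawn here, read from left to right, is a 1,3-dipolar cycloaddition of a nitrone to an alkene.

Two bonds form, C7-C8 and O1-C2. C7-N4 drops to a single bond. C8-C2 drops to a single bond. The path followed in the calculation is the endo one, with the trifluoromethyl group as the reference group. Two things are open: where the transition state lies, and how the two new bonds share the path. We need two conventions to follow it.

Here the level is B3LYP-D3(BJ)/def2-SVP in the gas phase, energies are told in electronic energy and a barrier is measured from the complex of the two partners, save where something else is named. By bond order is meant the Wiberg bond order in the IAO basis.

Now look at the four atoms C7, C8, O1 and C2: the point at 50% of the stretch of the path in which the bonds change has an electronic energy at B3LYP-D3(BJ)/def2-SVP in the gas phase of 13.9 kcal/mol above the complex of the two partners, with 2.29 Å for C7-C8 (bond order 0.30), 2.09 Å for O1-C2 (0.34).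

Where does the transition state lie? The transition state is reached at 53% of the stretch of the path in which the bonds change.

How far have the forming bonds come there? At the transition state the two forming bonds stand, on average, at 37% of their change in bond order; under 40% counts as early and over 60% as late, so it is early; the per cent of the stretch measures something else, the place on the way.

How high is the barrier? In the calculation the climb comes out as a barrier of 14.1 kcal/mol at B3LYP-D3(BJ)/def2-SVP in the gas phase, in electronic energy, above the complex of the two partners. Beside it stands a barrier of 17.7 kcal/mol at ωB97M-V/def2-TZVP//B3LYP-D3(BJ)/def2-SVP in the gas phase, in electronic energy, above the complex of the two partners.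

Do C7-C8 and O1-C2 change together or one after the other? Along the path O1-C2 and C7-C8 change together.

Where does each of them reach the midpoint of its change? C7-C8 reaches half of its change at 63% of the stretch of the path in which the bonds change, and O1-C2 reaches half of its change at 61% of that stretch. The path has a single stage.

Now take C7-C8 and O1-C2 again: the point at 98% of the stretch of the path in which the bonds change has an electronic energy at B3LYP-D3(BJ)/def2-SVP in the gas phase of 14.3 kcal/mol below the complex of the two partners, with 1.69 Å for C7-C8 (bond order 0.89), 1.51 Å for O1-C2 (0.91).

The path goes on beyond the point at 98% of that stretch: the energy there is still 11.2 kcal/mol above the minimum at the product end of the path. For the whole step the calculation finds a reaction energy of -25.5 kcal/mol at B3LYP-D3(BJ)/def2-SVP in the gas phase, in electronic energy, between the minima at the two ends of the path.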